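In the step `C[C:6]#[N+:9][N-:4]c1ccc(F)cc1.[CH2:5]=[O:8]>>C[C:6]1=[N:9][N:4](c2ccc(F)cc2)[CH2:5][O:8]1`, a methyl group sits on C6 and a phenyl ring with fluorine at its para position sits on N4. N9 stands between those two atoms and bears no group of its own. It is joined to C6 by a triple bond as drawn and carries the formal positive charge, while N4 carries the formal negative charge. The other partner has two hydrogens on C5, and O8 is joined to C5 by a double bond. The step drawn here, read from left to right, is a 1,3-dipolar cycloaddition of a nitrile imine to a carbonyl group.

Two bonds form, C6-O8 and N4-C5. O8-C5 drops to a single bond. C6-N9, triple on the left, is drawn double on the right. N9 and N4 are joined by a single bond as drawn on both sides. The product is a ring of five atoms, in the sequence C6, N9, N4, C5, O8, and it carries no formal charges as drawn. C6 keeps its methyl group, and N4 keeps the fluorinated phenyl ring, which gives N4 three neighbours: N9, C5 and the ring carbon. C5 is now a methylene unit between N4 and O8, and O8 links C5 to C6. The drawing fixes which atoms become joined. It leaves open where the transition state lies on the path and how high the barrier is.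

For what follows, energies are given in electronic energy at B3LYP-D3(BJ)/def2-SVP in the gas phase and a barrier is counted from the complex of the two partners, unless something else is named. The bond orders are of Wiberg's kind, in the IAO basis.

Where, then, does the transition state lie on the path? 41% of the stretch of the path in which the bonds change lies before the transition state. At that place the bonds to read are C6-O8 and N4-C5: at 41% of the stretch of the path in which the bonds change, the electronic energy at B3LYP-D3(BJ)/def2-SVP in the gas phase is 5.6 kcal/mol above the complex of the two partners, with C6-O8 at 2.15 Å (bond order 0.20), N4-C5 at 2.16 Å (0.32). Is this transition state early or late? Early or late is judged here by the bond orders: on average the two forming bonds have come 24% of their way at the transition state (early under 40%, late over 60%), which makes it early; the place on the way, in per cent of the stretch, is a second measure.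

How high is the barrier at this saddle point? The calculation gives a barrier of 5.6 kcal/mol at B3LYP-D3(BJ)/def2-SVP in the gas phase, in electronic energy, above the complex of the two partners. Next to it stands a barrier of 5.5 kcal/mol at ωB97M-V/def2-TZVP//B3LYP-D3(BJ)/def2-SVP in the gas phase, in electronic energy, above the complex of the two partners. The path has a single stage.

At a further point of the path, C6-O8 and N4-C5 are again the bonds to read: at 77% of the stretch of the path in which the bonds change, the electronic energy at B3LYP-D3(BJ)/def2-SVP in the gas phase is 14.0 kcal/mol below the complex of the two partners, with C6-O8 at 1.68 Å (bond order 0.73), N4-C5 at 1.82 Å (0.73). From the point at 77% of that stretch the energy has 34.8 kcal/mol yet to fall to the minimum at the product end of the path. The calculation finds a -48.8 kcal/mol reaction energy at B3LYP-D3(BJ)/def2-SVP in the gas phase, in electronic energy, between the minima at the two ends of the path.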